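Both paths start from the same two molecules: methyl azide, `C[N:8]=[N+:1]=[N-:6]`, and the alkene `C/[CH:7]=[CH:4]\C1CCC1`. The azide is a chain of three nitrogens, with the methyl group on N8, N1 in the middle and N6 at the open end. The alkene carries a methyl group on C7 and a cyclobutyl group on C4. Whichever way the two molecules join, the end nitrogens N8 and N6 each bond to one alkene carbon. C7-C4 drops to a single bond, and N8-N1 drops to a single bond. Each product holds a ring of five atoms: N8, N1, N6, C4 and C7.

Which nitrogen bonds to which carbon? That is the whole fork. Path 1 is drawn as `C[N:8]=[N+:1]=[N-:6].C/[CH:7]=[CH:4]\C1CCC1>>C[N:8]1[N:1]=[N:6][C@H:4](C2CCC2)[C@@H:7]1C`. Here N8-C7 forms and N6-C4 forms, giving `C[C@H]1[C@@H](C2CCC2)N=NN1C`. Path 2 is drawn as `C[N:8]=[N+:1]=[N-:6].C/[CH:7]=[CH:4]\C1CCC1>>C[N:8]1[N:1]=[N:6][C@@H:7](C)[C@H:4]1C1CCC1`. Here N8-C4 forms and N6-C7 forms, giving `C[C@@H]1N=NN(C)[C@@H]1C1CCC1`. On path 1 the methyl-bearing nitrogen ends up bonded to the methyl-bearing carbon, and on path 2 it ends up bonded to the cyclobutyl-bearing carbon. The same atoms and the same number of new bonds are involved, and only the pairing differs.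

Three questions are open. What are the lengths of the new bonds at each transition state? What barrier does each path have? What sets the two transition states apart?

The lengths come first, and the charges will come up later. For those, the charges are IAO charges and the bond orders are of Wiberg's kind, in the IAO basis, at B3LYP-D3(BJ)/def2-SVP. In the optimised structure of path 1, with its ring of five reacting atoms, N6-C4 at the transition state of path 1, 2.15 Å, is shorter than N8-C7, 2.19 Å. Path 2 also has a ring of five reacting atoms, and in its computed structure N8-C4 at the transition state of path 2, 2.21 Å, is longer than N6-C7, 2.11 Å.

Where on the way from the starting molecules to the ring do these structures stand? In the calculation, the transition state is early in both paths.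

How high is each barrier? Unless the sentence names something else, read every energy as electronic energy at ωB97M-V/def2-TZVP on geometries from B3LYP-D3(BJ)/def2-SVP in the gas phase and every barrier as measured from the separated molecules. Side by side, the barrier in electronic energy above the separated molecules at ωB97M-V/def2-TZVP//B3LYP-D3(BJ)/def2-SVP in the gas phase on path 2, 19.9 kcal/mol, and that on path 1, 19.9 kcal/mol, are about the same.

What lies between the two paths, then? Put as a gap, the barrier in electronic energy above the separated molecules at ωB97M-V/def2-TZVP//B3LYP-D3(BJ)/def2-SVP in the gas phase of path 1 and that of path 2 lie 0.0 kcal/mol apart, which counts as about the same. As for a verdict, path 2 and path 1 lie too close to name a winner.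

What do the two ring products come to, with the methyl-bearing nitrogen in its two different places? For these two products, the reaction energy in electronic energy between the separate, relaxed molecules of the two sides at ωB97M-V/def2-TZVP//B3LYP-D3(BJ)/def2-SVP in the gas phase on path 2, -33.6 kcal/mol, and that on path 1, -33.7 kcal/mol, are about the same.

What sets the two transition states apart in their charges? At the azide's two ends, the two paths are about the same in the charge on N8 and the charge on N6, all at the transition state. The alkene carbons remain to be looked at, each with its own group. On path 1 the computed structure has a charge of -0.15 e on C4 at the transition state of path 1 and a charge of -0.09 e on C7. On path 2 it has a charge of -0.10 e on C4 at the transition state of path 2 and a charge of -0.13 e on C7.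

One further pair of barriers stands beside the first, for the reader to compare: the barrier in electronic energy above the separated molecules at B3LYP-D3(BJ)/def2-SVP in the gas phase on path 2, 13.6 kcal/mol, and that on path 1, 13.8 kcal/mol, are about the same.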